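`C[C:7]1(C)[C:3](=O)[CH:9]=[C:5]1c1cccnc1`

Let us look at the groups first. C7 carries two methyl groups, C5 carries the pyridyl group, C9 carries one hydrogen and C3 is the carbonyl carbon, and these four atoms make up one four-membered ring. We write the whole step on the board as `C[C:7]1(C)[C:3](=O)[CH:9]=[C:5]1c1cccnc1>>C[C:7](C)=[C:5](c1cccnc1)[CH:9]=[C:3]=O`. As drawn, from left to right, this step is an electrocyclic ring opening of a cyclobutenone to a vinylketene. Reading the two sides, C3-C7 breaks, C5-C7 rises to a double bond, C3-C9 rises to a double bond and C9-C5 drops to a single bond.

What would we look for from these structures alone? The forecaster reasoned that the two methyl groups on C7 should raise the barrier slightly during the rotation. The forecaster reasoned that these methyl groups should also help the product, since the new C5-C7 double bond would end up tetrasubstituted. The pyridyl group was expected to conjugate with the opening system and to lower both the barrier and the reaction energy. The forecaster thought a vinylketene less stable than a cyclobutenone, so the step should stay mildly uphill.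

Before we write any energy, the level is ωB97M-V/def2-TZVP//B3LYP-D3(BJ)/def2-SVP in the gas phase and the energies are given in electronic energy, unless something else is named; a barrier is counted from the reactant at its lowest located minimum. For this saddle point we have a barrier in electronic energy above the reactant at its lowest located minimum at ωB97M-V/def2-TZVP//B3LYP-D3(BJ)/def2-SVP in the gas phase that comes to 31.0 kcal/mol. On the height of this climb, the blind forecast of 28.0 kcal/mol for the barrier in electronic energy above the reactant at its lowest located minimum at ωB97M-V/def2-TZVP//B3LYP-D3(BJ)/def2-SVP in the gas phase was 3.0 kcal/mol too low.

Now we walk through the kinds of energy. For the vibrations' zero point, going from electronic energy to electronic energy with zero-point energy at B3LYP-D3(BJ)/def2-SVP in the gas phase lowers the barrier, counted from the reactant at its lowest located minimum, by 1.7 kcal/mol. Enthalpy is the next entry: going from electronic energy to enthalpy at B3LYP-D3(BJ)/def2-SVP in the gas phase lowers the barrier, counted from the reactant at its lowest located minimum, by 1.7 kcal/mol. Then comes a barrier in free energy (harmonic, 1 atm) above the reactant at its lowest located minimum at ωB97M-V/def2-TZVP//B3LYP-D3(BJ)/def2-SVP in the gas phase that comes to 29.6 kcal/mol.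

The treatment of low modes after Grimme places each vibration's entropy between that of a harmonic oscillator and that of a free rotor, closer to the rotor the softer the vibration, while zero-point energy and enthalpy stay harmonic. With it, going from electronic energy to free energy (low modes after Grimme, 1 atm) at B3LYP-D3(BJ)/def2-SVP in the gas phase lowers the barrier, counted from the reactant at its lowest located minimum, by 1.6 kcal/mol. Next, the standard state: going from electronic energy to free energy (harmonic, 1 M) at B3LYP-D3(BJ)/def2-SVP in the gas phase lowers the barrier, counted from the reactant at its lowest located minimum, by 1.5 kcal/mol.

Now we keep the geometries and change the method. With the saddle point and the minima on both sides kept as optimised at B3LYP-D3(BJ)/def2-SVP, the barrier in electronic energy above the reactant at its lowest located minimum in the gas phase comes to 27.8 kcal/mol at B3LYP-D3(BJ)/def2-SVP, 31.0 kcal/mol at M06-2X/6-31G(d), 30.3 kcal/mol at PBE0-D3(BJ)/def2-SVP, 32.4 kcal/mol at ωB97X-D/6-311+G(d,p) and 31.0 kcal/mol at ωB97M-V/def2-TZVP.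

A surrounding continuum is the last change on our list. For the first medium, going from the gas phase to the SMD (solvation model based on density) continuum model of toluene at B3LYP-D3(BJ)/def2-SVP, in electronic energy, raises the barrier, counted from the reactant at its lowest located minimum, by 1.3 kcal/mol. We go on to the other medium, where going from the gas phase to the SMD (solvation model based on density) continuum model of acetonitrile at B3LYP-D3(BJ)/def2-SVP, in electronic energy, raises the barrier, counted from the reactant at its lowest located minimum, by 2.4 kcal/mol.

So where does the step lead? The path has a reaction energy in electronic energy between the minima at the two ends of the path at ωB97M-V/def2-TZVP//B3LYP-D3(BJ)/def2-SVP in the gas phase that comes to 3.0 kcal/mol. The blind forecast of 5.0 kcal/mol for the reaction energy in electronic energy between the separate, relaxed molecules of the two sides at ωB97M-V/def2-TZVP//B3LYP-D3(BJ)/def2-SVP in the gas phase was 2.6 kcal/mol too high.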